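In `C[C:5]1=[CH:6][CH2:3][O:8][C:9](=O)[CH2:4]1>>C[C:5]([CH:6]=[CH2:3])=[CH2:4].O=[C:9]=[O:8]`, C4 and C3 are methylene groups: C4 stands between the carbonyl carbon C9 and C5, which bears a methyl group, and C3 stands between the ring oxygen O8 and the alkene carbon C6, which bears one hydrogen. The step drawn here, read from left to right, is a retro-hetero-Diels-Alder loss of carbon dioxide from a 3,6-dihydro-2-pyranone to a diene. The reactant `C[C:5]1=[CH:6][CH2:3][O:8][C:9](=O)[CH2:4]1` is a cyclic ester, a six-membered ring of five carbons and one oxygen, with C5-C6 as its carbon-carbon double bond. Two molecules stand on the product side. The diene `[CH2:3]=[CH:6][C:5](=[CH2:4])C` has a chain of four carbons in the sequence C4, C5, C6, C3, and `O=[C:9]=[O:8]` is carbon dioxide, made up of C9 and its two oxygens. Both C4-C9 and C3-O8 break. C4-C5 rises to a double bond, C6-C3 rises to a double bond, C5-C6 drops to a single bond, and O8-C9 rises to a double bond. The comparison is of electronic energies in the gas phase; reaction energies are differences between the separate, relaxed molecules of the two sides; both levels are run on one set of geometries, from B3LYP-D3(BJ)/def2-SVP. The reaction energy of this step is 2.8 kcal/mol at B3LYP-D3(BJ)/def2-SVP, -3.4 kcal/mol at B3LYP-D3(BJ)/def2-TZVP; the shift is -6.2 kcal/mol; the two levels give the reaction energy opposite signs. In this class, with 492 steps counted, shifts run from -7.1 kcal/mol to -5.9 kcal/mol in eight cases of ten, with a median of -6.4 kcal/mol; this step, one of those counted, lies inside that span. On a further step of the class, take 6.4 kcal/mol off its reaction energy at B3LYP-D3(BJ)/def2-SVP to estimate the one at B3LYP-D3(BJ)/def2-TZVP, usually to within 0.7 kcal/mol, that span's farthest reach from its median; it is the shift's spread that the margin measures: how near either level comes to the true value is another matter. For this step the rule yields 2.8 kcal/mol less 6.4 kcal/mol, that is -3.6 kcal/mol; the calculation at B3LYP-D3(BJ)/def2-TZVP has -3.4 kcal/mol; the difference, 0.2 kcal/mol, is inside the margin.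

How often such an estimate holds was counted on some computed cases of the class; for further cases it may hold less often.

On the same geometries ωB97M-V/def2-TZVP gives this step a reaction energy of +2.1 kcal/mol. Whether the step is uphill or downhill therefore depends on the level.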